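The discussion begins at the reactant end of the path, with `CS[C:4](=[S:7])[O:1][c:3]1ccccc1-c1cccc(C#N)c1`. Here O1 stands between two carbons, the ring carbon C3 and C4. C4 carries a double bond to S7 and a single bond to the sulfur of a methylsulfanyl group. The molecule holds two six-membered benzene rings joined by a single bond. C3 belongs to one of these rings, the carbon beside it carries the other ring, and that other ring bears a cyano group meta to the link.

The product end of the path is `CS[C:4]([S:7][c:3]1ccccc1-c1cccc(C#N)c1)=[O:1]`. There C3 is bound to S7, and C4 is double-bonded to O1 and keeps its methylsulfanyl group. The step drawn here, read from left to right, is a 1,3 shift of an aryl group from oxygen to sulfur in O-aryl thiono compounds.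

Setting the two drawings side by side gives the bookkeeping. C3-S7 forms and C3-O1 breaks. O1-C4 rises to a double bond, and C4-S7 drops to a single bond. The methyl group, the cyano group and both rings stand alike in the two drawings. C4 is bonded to O1 and to S7 in each of them, and the aryl carbon C3 is the atom that changes partner. Two matters stay open at this stage: the height of the path and the place of the transition state along it.

For all that comes next, unless the sentence names something else, read every energy as electronic energy at B3LYP-D3(BJ)/def2-SVP in the gas phase and every barrier as measured from the minimum at the reactant end of the path. Throughout, the bond orders are of Wiberg's kind, in the IAO basis. The atoms to watch on the path are C3 and its two partners, O1 and S7. At 1% of the stretch of the path in which the bonds change, the electronic energy at B3LYP-D3(BJ)/def2-SVP in the gas phase is 16.4 kcal/mol above the minimum at the reactant end of the path, with C3-S7 at 2.62 Å (bond order 0.06), C3-O1 at 1.47 Å (0.89).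

Where does the transition state lie? The transition state lies at 49% of the stretch of the path in which the bonds change. How far have the bonds at C3 changed there, measured by bond order? The two forming and breaking bonds have made 54% of their change in bond order at the transition state, on average: by that measure (under 40% early, over 60% late) it is central; where it lies on the way, in per cent of the stretch, is another measure. How high does the path climb to reach it? The climb comes out as a barrier of 40.1 kcal/mol at B3LYP-D3(BJ)/def2-SVP in the gas phase, in electronic energy, above the minimum at the reactant end of the path. Beside that figure stands a barrier of 42.1 kcal/mol at ωB97M-V/def2-TZVP//B3LYP-D3(BJ)/def2-SVP in the gas phase, in electronic energy, above the minimum at the reactant end of the path. The path runs in one stage.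

Back to C3, O1 and S7. At 50% of the stretch of the path in which the bonds change, the electronic energy at B3LYP-D3(BJ)/def2-SVP in the gas phase is 40.1 kcal/mol above the minimum at the reactant end of the path, with C3-S7 at 2.30 Å (bond order 0.54), C3-O1 at 1.89 Å (0.40). The point at 50% of that stretch is not the path's end: its energy stands 52.3 kcal/mol above the minimum at the product end of the path. The step has a reaction energy of -12.2 kcal/mol at B3LYP-D3(BJ)/def2-SVP in the gas phase, in electronic energy, between the minima at the two ends of the path.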